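Both members carry the same skeleton, `C[C:7](C)=[N:9]C[CH:4]=[O:2]` and `C[C:7](C)=[N:9]C[C:4](=[O:2])O`: an imine whose carbon C7 bears two methyl groups, a methylene link from N9 to C4, and a carbonyl group made of C4 and O2. The one change sits on C4, an atom that itself receives a new bond: it bears a hydrogen in one member and a hydroxy group in the other. In the reaction `C[C:7](C)=[N:9]C[CH:4]=[O:2]>>C[C:7]1(C)[O:2][CH:4]2C[N:9]21` two bonds are made. C4-N9 forms and closes a three-membered ring, and C7-O2 forms. The drawn double bonds C4-O2 and C7-N9 each drop to a single bond. The four reacting atoms make up a ring of four at the transition state.

From the structures the forecaster reasoned that the barrier would depend on how readily C4 accepts the lone pair of N9. The forecaster thought that an aldehyde carbon should be the stronger electrophile. It reasoned that the lone pairs of the hydroxy group would push electron density into the carbonyl group, and that this stabilisation of the reactant would have to be given up on the way to the tetrahedral carbon. The hydroxy member was therefore expected to have the higher barrier, by a clear gap.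

For the energies, the level is ωB97M-V/def2-TZVP//B3LYP-D3(BJ)/def2-SVP in the gas phase and the energies are given in electronic energy, unless something else is named; a barrier is counted from the minimum at the reactant end of the path. The calculation gives the following difference: the barrier in electronic energy above the minimum at the reactant end of the path at ωB97M-V/def2-TZVP//B3LYP-D3(BJ)/def2-SVP in the gas phase of the hydroxy member lies 1.8 kcal/mol above that of the hydrogen member. On the order of the two, the blind forecast that the hydrogen member would have the lower barrier holds: the barrier in electronic energy above the minimum at the reactant end of the path at ωB97M-V/def2-TZVP//B3LYP-D3(BJ)/def2-SVP in the gas phase for the hydrogen member, 58.5 kcal/mol, is lower than that for the hydroxy member, 60.3 kcal/mol. On the size of the difference, the blind forecast of 6.0 kcal/mol for the gap by which the hydrogen member would lie below the other, both barriers taken in electronic energy above the minimum at the reactant end of the path at ωB97M-V/def2-TZVP//B3LYP-D3(BJ)/def2-SVP in the gas phase, came out 4.2 kcal/mol too large.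

The transition states come next, and C4-N9 is the bond to ask about at the start, C4 being the varied atom. Throughout, by bond order is meant the Wiberg bond order in the IAO basis, at B3LYP-D3(BJ)/def2-SVP. The calculation finds that the share of its change in bond order that C4-N9 has made at the transition state of the hydroxy member, 43%, is smaller than that at the transition state of the hydrogen member, 76%, and in distance C4-N9 at the transition state of the hydrogen member, 1.59 Å, is shorter than that bond at the transition state of the hydroxy member, 1.99 Å. For the other new bond the calculation finds that the share of its change in bond order that C7-O2 has made at the transition state of the hydroxy member, 77%, is larger than that at the transition state of the hydrogen member, 41%. Within each member the two bonds can be set against each other: C4-N9 is further along than C7-O2 at the transition state of the hydrogen member, and at the transition state of the hydroxy member, C4-N9 is less advanced than C7-O2. As to the place on the path, the calculation finds that the transition state is central in both members. At the end of the step, the calculation gives that the reaction energy in electronic energy between the minima at the two ends of the path at ωB97M-V/def2-TZVP//B3LYP-D3(BJ)/def2-SVP in the gas phase for the hydrogen member, 30.0 kcal/mol, is lower than that for the hydroxy member, 44.8 kcal/mol. And the length of C7-O2 at the transition state? In this pair the lower barrier in electronic energy above the minimum at the reactant end of the path at ωB97M-V/def2-TZVP//B3LYP-D3(BJ)/def2-SVP in the gas phase goes with the longer C7-O2 distance at the transition state.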